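Let us begin with the bonds, and you can follow them on the labelled reaction `CO[c:4]1o[cH:8][cH:7][cH:5]1.C1CC1[CH:2]=[O:1]>>CO[C@:4]12O[C@H:8]([CH:7]=[CH:5]1)[O:1][C@H:2]2C1CC1`. Two new bonds are needed: C4-C2 forms, and C8-O1 forms. Where do these atoms sit? C4 is the ring carbon of `CO[c:4]1[cH:5][cH:7][cH:8]o1` that bears the methoxy group, and C8 is the carbon on the other side of the ring oxygen. C2 and O1 are the carbonyl carbon and oxygen of `[O:1]=[CH:2]C1CC1`, and C2 carries the cyclopropyl ring.

What else has to change in the drawing? C4-C5 drops to a single bond. C7-C8 drops to a single bond. C5-C7 rises to a double bond. C2-O1 drops to a single bond. The outcome is the bicyclic `CO[C@:4]12[CH:5]=[CH:7][C@H:8]([O:1][C@H:2]1C1CC1)O2`, in which the old ring oxygen bridges C4 and C8. At the saddle point the reacting atoms form a ring of six atoms, and the approach is exo.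

Now to the method. The saddle point and the minima on both sides were optimised at B3LYP-D3(BJ)/def2-SVP in the gas phase, and every other level you will meet is a single point on those structures. Which questions stay open for you? How high is the barrier at the level of the geometries? What does each of the other levels make of it? What is the energy of the product side at each of them?

Before any energy, one convention: energies are given in electronic energy at B3LYP-D3(BJ)/def2-SVP in the gas phase, unless something else is named, and a barrier is counted from the separated molecules. For the climb to the saddle point the calculation gives a 29.0 kcal/mol barrier in electronic energy above the separated molecules at B3LYP-D3(BJ)/def2-SVP in the gas phase. Take the same functional name with another basis set next, and you find a 35.4 kcal/mol barrier in electronic energy above the separated molecules at B3LYP/6-31G(d)//B3LYP-D3(BJ)/def2-SVP in the gas phase. The third level yields a 25.5 kcal/mol barrier in electronic energy above the separated molecules at PBE0-D3(BJ)/def2-SVP//B3LYP-D3(BJ)/def2-SVP in the gas phase. From the fourth comes a 30.4 kcal/mol barrier in electronic energy above the separated molecules at ωB97X-D/def2-SVP//B3LYP-D3(BJ)/def2-SVP in the gas phase.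

And the product side? The optimisation level has a reaction energy of 5.8 kcal/mol in electronic energy between the separate, relaxed molecules of the two sides at B3LYP-D3(BJ)/def2-SVP in the gas phase. In the same order of levels, you then meet a reaction energy of 11.6 kcal/mol in electronic energy between the separate, relaxed molecules of the two sides at B3LYP/6-31G(d)//B3LYP-D3(BJ)/def2-SVP in the gas phase. After it stands a reaction energy of -1.6 kcal/mol in electronic energy between the separate, relaxed molecules of the two sides at PBE0-D3(BJ)/def2-SVP//B3LYP-D3(BJ)/def2-SVP in the gas phase. The fourth computed value is a reaction energy of 1.6 kcal/mol in electronic energy between the separate, relaxed molecules of the two sides at ωB97X-D/def2-SVP//B3LYP-D3(BJ)/def2-SVP in the gas phase.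

How does each barrier stand against that of the geometry's own level? Set against B3LYP-D3(BJ)/def2-SVP, B3LYP/6-31G(d)//B3LYP-D3(BJ)/def2-SVP raises the barrier, counted from the separated molecules, by 6.5 kcal/mol, both in electronic energy in the gas phase. Set against B3LYP-D3(BJ)/def2-SVP, PBE0-D3(BJ)/def2-SVP//B3LYP-D3(BJ)/def2-SVP lowers the barrier, counted from the separated molecules, by 3.4 kcal/mol, both in electronic energy in the gas phase. Set against B3LYP-D3(BJ)/def2-SVP, ωB97X-D/def2-SVP//B3LYP-D3(BJ)/def2-SVP raises the barrier, counted from the separated molecules, by 1.4 kcal/mol, both in electronic energy in the gas phase.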